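Start with the groups on and next to the reacting atoms, and keep the drawing in front of you: `C[C:1](=[O:3])[CH:10]=[C:8]=[O:9].FC[C:7]#[CH:4]>>C[c:1]1[o:3][c:7](CF)[cH:4][c:8](=[O:9])[cH:10]1`. As drawn, from left to right, this step is a [4+2] cycloaddition of an alpha-oxoketene with an alkyne to a 4H-pyran-4-one.

What sits on C1? You find a methyl group, and O3 as a carbonyl oxygen joined to C1 by a double bond. C1 is also bonded to C10, which bears one hydrogen, and C10 is doubly bonded to C8. C8 is doubly bonded to O9, so C10, C8 and O9 make up the ketene unit. Now read along the chain from O3 through C1 and C10 to C8: it holds four atoms, with O3 and C8 at its two ends.

And the partner? C7 and C4 share a triple bond. C4 is the terminal carbon and bears one hydrogen. C7 bears the fluoromethyl group, whose carbon carries the fluorine.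

Which bonds must change? Two bonds form. O3-C7 forms between the carbonyl oxygen and the alkyne carbon that bears the fluoromethyl group. C8-C4 forms between the ketene carbon that bears O9 and the alkyne carbon that bears the hydrogen.

What becomes of the bonds you already have? O3-C1 drops to a single bond. C1-C10 rises to a double bond. C10-C8 drops to a single bond. C7-C4 drops to a double bond.

The product holds a new six-membered ring with one oxygen in it. O3 now bears C1 and C7, and C8 bears O9, C10 and C4. The methyl group on C1 and the fluoromethyl group on C7 stand on either side of O3.

Both barriers count from the separated molecules, at B3LYP-D3(BJ)/def2-SVP, with geometries and harmonic frequencies of that level, as ideal gases at 298.15 K and 1 atm each; in this class two molecules meet at the saddle point. Added here are the changes in zero-point energy and thermal enthalpy and the entropy term, which is minus the temperature times the change in entropy. 12.2 kcal/mol in electronic energy, 25.5 kcal/mol in free energy: a correction of +13.3 kcal/mol. The entropy term alone comes to +12.8 kcal/mol: at the saddle point two molecules move as one unit, and free motion has turned into vibration. In the 239 reactions counted for this class the median correction is +12.7 kcal/mol, four in five from +11.4 kcal/mol to +13.9 kcal/mol; here it lies inside that range. Among these reactions a correction of +12.7 kcal/mol brought the electronic barrier to the one in free energy, within a margin of 1.3 kcal/mol, in at least four cases in five. 12.2 kcal/mol plus 12.7 kcal/mol makes 24.9 kcal/mol; computed: 25.5 kcal/mol; the gap, 0.6 kcal/mol, lies inside the margin. With the geometries unchanged, a better level, ωB97M-V/def2-TZVP, gives this step an electronic barrier of 20.6 kcal/mol.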